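`N/C=[C:4](N)/[CH:3]=[N:7]/O`

C4-N7 and C4-C3 are the bonds at issue in `N/C=[C:4](N)/[CH:3]=[N:7]/O>>[H]/[C-:3]=[N+:7](O)/[C:4](N)=C/N`. A carbon-nitrogen bond forms and a carbon-carbon bond breaks: this step and the other members of its class, steps that start from one molecule, taken from two public data sets and computed anew, share this pattern of bonds. The class takes in which changing bonds share an atom and leaves out all else in a structure; in size the members go up to 10 non-hydrogen atoms. The reactant is an open-chain oxime of seven non-hydrogen atoms and carries no formal charge. C3 is the oxime carbon: it bears one hydrogen, is doubly bonded to N7 and singly bonded to C4, and N7 bears a hydroxyl group. C4 is an alkene carbon: besides C3 it bears an amino group, and its double bond runs to an unlabelled carbon that holds one hydrogen and the second amino group. N7 and C4 share C3 as their neighbour and have no bond between them in the reactant. C4 is the atom common to the two changing bonds: C4-C3 breaks and C4-N7 forms in the same step, so the diaminoalkenyl group passes from C3 to N7. In the product N7 bears C4 beside its hydroxyl group and has a formal positive charge. C3, left with its hydrogen and its double bond to N7, has a formal negative charge. The geometries come from B3LYP-D3(BJ)/def2-SVP; the barriers, electronic energies in the gas phase, count from the minimum at the reactant end of the path. This step's barrier reads 82.3 kcal/mol at M06-2X/def2-TZVP and 81.6 kcal/mol at ωB97M-V/def2-TZVP, a move by -0.7 kcal/mol. For that change the class's median is -0.6 kcal/mol over 297 steps computed alike; eight of ten lie between -1.4 kcal/mol and +2.3 kcal/mol; this step lies inside that span. The class's median move, -0.6 kcal/mol, is smaller than the allowance, so it is the allowance that counts; for a next step of this class computed alike, add the class's median to its barrier at M06-2X/def2-TZVP and allow 2.9 kcal/mol either way for the barrier at ωB97M-V/def2-TZVP: the sum lay that near in eight of ten or more of the steps counted. With nothing added this step's barrier at M06-2X/def2-TZVP lies 0.7 kcal/mol from the one at ωB97M-V/def2-TZVP; the class's median brings it to 81.7 kcal/mol, which is 0.1 kcal/mol off: within the allowance. This step belongs to the 297 steps counted.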